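`O=C1CC[N+:8](=[CH2:6])[N-:4]1.CC(=O)O[CH:9]=[CH2:5]>>CC(=O)O[C@H:9]1[CH2:6][N:8]2CCC(=O)[N:4]2[CH2:5]1`

`O=C1CC[N+:8](=[CH2:6])[N-:4]1.C1CC1[CH:9]=[CH2:5]>>O=C1CC[N:8]2[CH2:6][C@H:9](C3CC3)[CH2:5][N:4]12`

Read from left to right, both reactions drawn here are of one class: each is a 1,3-dipolar cycloaddition of an azomethine imine to an alkene.

The two alkenes differ in one group, the group on C9: the acetoxy member carries an acetoxy group there, attached through its ester oxygen, and the cyclopropyl member carries a cyclopropyl ring, attached through one ring carbon. The other partner is the same molecule in both reactions. It is a five-membered ring of two nitrogens, two methylene carbons and a carbonyl carbon. N8 bears the formal positive charge and a double bond to the exocyclic methylene carbon C6; N4, bonded to N8 and to the carbonyl carbon, bears the formal negative charge. In the alkene, C9 is double-bonded to the terminal methylene carbon C5. In both members C6-C9 forms and N4-C5 forms. C6-N8 drops to a single bond, C9-C5 drops to a single bond, and no bond breaks. The varied group stands directly on C9, an atom of a new bond. Each product is neutral and holds two five-membered rings fused along the nitrogen-nitrogen bond, with the carbonyl group kept in one ring. The other ring runs through C6, C9 and C5, and C9 is a stereocentre as drawn.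

The numbers compared are electronic energies at B3LYP-D3(BJ)/def2-SVP; no structure is optimised anew in the solvent model: the geometries are the gas-phase ones; both members' barriers are counted from the separated molecules; no lower barrier is named where the two lie within 1.0 kcal/mol.

The acetoxy member's barrier stands at 5.7 kcal/mol and the cyclopropyl member's at 7.7 kcal/mol in the gas phase; between the two lies a gap of 2.0 kcal/mol, the acetoxy member being the lower.

For the acetoxy member the barrier in a conductor-like polarizable continuum model of acetonitrile is 10.5 kcal/mol, for the cyclopropyl member it is 12.3 kcal/mol: the acetoxy member has the lower barrier, by 1.8 kcal/mol.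

Between the gas phase and the conductor-like model of acetonitrile the two barriers move by +4.8 kcal/mol (the acetoxy member) and +4.6 kcal/mol (the cyclopropyl member); the cyclopropyl member's barrier less the acetoxy member's makes a gap of +2.0 kcal/mol before the change and of +1.8 kcal/mol after, a move of 0.2 kcal/mol.

Over 105 counted pairs, made of 134 reactions of this class, a barrier's move has a median size of 4.1 kcal/mol, a gap's move one of 0.8 kcal/mol, and eight of ten gaps move by no more than 1.4 kcal/mol; the order that is called in the gas phase, in 79 pairs, stands in the conductor-like model of acetonitrile in 64, is turned round in none and is too close to call in 15; the class's count takes in this pair too.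

If a further pair of this class is in question, carry the gap over from the gas phase to the conductor-like model of acetonitrile unchanged and allow 1.4 kcal/mol, which covers eight cases of ten; the barriers themselves move at least twice as far: 4.1 kcal/mol in the median against 0.8 kcal/mol; these numbers leave aside how near the continuum model comes to the truth.

Here the gap moves by 0.2 kcal/mol, which is within the allowance of 1.4 kcal/mol; the order of the two holds, with the acetoxy member the lower in the gas phase as in the conductor-like model of acetonitrile.

How often such an estimate holds was counted on some computed cases of the class; for further cases it may hold less often.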